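Student: How high is the barrier when the cyclopropanol ring opens onto the isocyanate, and what does the transition state look like?

Tutor: Let me begin with a forecaster who saw only the drawn structures. The forecaster pictured the ring bond of the cyclopropanol as something that would behave like a hidden double bond. The forecaster reasoned that one end of that bond would attack the central carbon of the cumulene while the hydroxyl proton would move over to the nitrogen. To the forecaster the whole event should be a closed cycle of shifting electrons.

Before we go on, here are the names we shall use: partner A is `[OH:3][CH:9]1C[CH2:2]1`, which bears C2, O3, H3 and C9, and partner B is `[NH:6]=[C:1]=O`, which bears C1 and N6. From the drawing alone you can follow the changes. C2-C1 forms and N6-H3 forms, while C2-C9 breaks and O3-H3 breaks. Count the atoms H3, O3, C9, C2, C1 and N6, and you have a ring of six reacting atoms. The product is the open chain `NC(=O)CCC=O`, with an aldehyde at one end and a primary amide at the other.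

Now the guesses. The forecaster reasoned that breaking a sigma bond should demand more electronic reorganisation than an ordinary reaction of this cyclic type. The forecaster thought that opening the small ring would give something back, and it reasoned that the climb should therefore stay within reach. For the geometry, the forecaster expected the ring bond to be stretched but still holding, since it thought that carbon-carbon cleavage would trail the attack on the cumulene carbon. The forecaster expected the proton to be roughly midway between oxygen and nitrogen. The forecaster concluded that the transition state should be central.

What does the calculation give? Start with the geometry of the six-membered arrangement, where the saddle point has C2-C1 at 2.08 Å and N6-H3 at 1.83 Å and C2-C9 at 1.87 Å and O3-H3 at 1.00 Å at the transition state. For the proton it helps to know where it started, and the calculation gives an O3-H3 distance of 0.97 Å at the reactant end of the path. To judge how far each bond has moved we need a yardstick: by bond order is meant the Wiberg bond order in the IAO basis, by charge the IAO charge, at B3LYP-D3(BJ)/def2-SVP. On that yardstick, C2-C9 has made 43% of its change in bond order at the transition state, and C2-C1 has made 37% of its change in bond order. By this measure, the guess that carbon-carbon cleavage would trail the attack on the cumulene carbon does not hold. For the two bonds to the proton, O3-H3 has made 13% of its change in bond order, and N6-H3 has made 11% of its change in bond order. On the sequence of carbon skeleton and proton, along the path C2-C9 changes before N6-H3. Over all four bonds, the four forming and breaking bonds have made 26% of their change in bond order on average at the transition state.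

Then the energy, with the convention stated once: the level is ωB97M-V/def2-TZVP//B3LYP-D3(BJ)/def2-SVP in the gas phase and the energies are given in electronic energy, unless something else is named; a barrier is counted from the complex of the two partners. The calculation gives a barrier of 45.0 kcal/mol in electronic energy above the complex of the two partners at ωB97M-V/def2-TZVP//B3LYP-D3(BJ)/def2-SVP in the gas phase. For the whole step it gives a reaction energy of -36.0 kcal/mol in electronic energy between the minima at the two ends of the path at ωB97M-V/def2-TZVP//B3LYP-D3(BJ)/def2-SVP in the gas phase.

Now we can go through the guesses one at a time. On the ring bond: the blind forecast of 1.95 Å for C2-C9 at the transition state came out 0.08 Å too long, which counts as a hit. On the proton's new bond: the forecast of 1.35 Å for N6-H3 came out 0.48 Å too short. On the place of the saddle point along the path: the blind forecast that the transition state would be central does not hold: this is an early transition state. On the height of the climb: the blind forecast of 28.0 kcal/mol for the barrier in electronic energy above the complex of the two partners at ωB97M-V/def2-TZVP//B3LYP-D3(BJ)/def2-SVP in the gas phase came out 17.0 kcal/mol too low.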